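Look at what sits on the reacting atoms before you think about anything else, and take the drawn reaction as your starting point: `[H]/N=C\[N:4]=[N:1]/[H].C[CH:8](C)[CH3:9]>>C[C:8](C)=[CH2:9].[H]/N=C\[NH:4][NH2:1]`. On one side you have `[H]/N=C\[N:4]=[N:1]/[H]`. Its N4 and N1 share a double bond; N1 carries one hydrogen, and N4 carries a carbon that bears an imine group. On the other side you have `C[CH:8](C)[CH3:9]`. Its C8 is a tertiary carbon with H8 on it and three methyl groups around it, and one of those methyl groups is C9, with H9 among its hydrogens.

Which bonds must change? Compare the two sides. C8-H8 and C9-H9 break, H8-N4 and H9-N1 form, C8-C9 rises to a double bond and N4-N1 drops to a single bond. Two hydrogens leave the carbon skeleton and end up on the two nitrogens. Walk round the reacting atoms, C8, H8, N4, N1, H9, C9, and you have a ring of six atoms at the transition state.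

What should you expect from the drawing alone? The forecaster pictured both carbon-hydrogen bonds lengthening while both nitrogen-hydrogen bonds grew, with no intermediate on the way. It concluded that the path would run through a single saddle in one stage. The forecaster judged both carbon-hydrogen bonds to be strong. It reasoned that the new double bond on carbon would get scarcely any stabilisation in such a cyclic transfer, so the barrier should be high. The forecaster mistook N4 for the better acceptor on account of the neighbouring imine group, which by conjugation favours the far nitrogen, N1. It thought H8 the more weakly held hydrogen, so C8-H8 should change before H9-N1. The forecaster judged the step uphill, and it reasoned that the saddle should lie late. The carbon-hydrogen bonds should then be long already and the nitrogen-hydrogen bonds nearly formed.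

Now walk along the path as the calculation has it. Unless something else is named, an energy here is an electronic energy at B3LYP-D3(BJ)/def2-SVP in the gas phase, and a barrier is counted from the complex of the two partners. The bond orders are of Wiberg's kind, in the IAO basis and the charges are IAO charges. Take the four bonds to hydrogen as your gauge: H8-N4, H9-N1, C8-H8 and C9-H9. Along the computed path, 24% into the stretch of the path in which the bonds change, the electronic energy at B3LYP-D3(BJ)/def2-SVP in the gas phase stands at 14.6 kcal/mol above the complex of the two partners; H8-N4 is 1.67 Å long (bond order 0.10), H9-N1 is 1.92 Å long (0.06), C8-H8 is 1.10 Å long (0.82), C9-H9 is 1.11 Å long (0.90).

Next, go to the top of the climb. Where does the transition state lie? The transition state comes at 62% of the stretch of the path in which the bonds change, and the blind forecast that the transition state would be late does not hold: judged by how far the bond changes have come, the transition state is central. Look at the same four bonds there: 62% into the stretch of the path in which the bonds change, the electronic energy at B3LYP-D3(BJ)/def2-SVP in the gas phase stands at 32.3 kcal/mol above the complex of the two partners; H8-N4 is 1.18 Å long (bond order 0.59), H9-N1 is 1.50 Å long (0.30), C8-H8 is 1.48 Å long (0.31), C9-H9 is 1.23 Å long (0.63).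

The point at 62% of that stretch is not the path's end: its energy stands 47.8 kcal/mol above the minimum at the product end of the path. The step has a -15.5 kcal/mol reaction energy in electronic energy between the minima at the two ends of the path at B3LYP-D3(BJ)/def2-SVP in the gas phase. The blind forecast that the step would be uphill does not hold at this level.

How high is the transition state? The climb comes out as a 32.3 kcal/mol barrier in electronic energy above the complex of the two partners at B3LYP-D3(BJ)/def2-SVP in the gas phase. Beside it stands a 44.4 kcal/mol barrier in electronic energy above the complex of the two partners at ωB97M-V/def2-TZVP//B3LYP-D3(BJ)/def2-SVP in the gas phase. The blind forecast of 50.0 kcal/mol for the barrier in electronic energy above the complex of the two partners at B3LYP-D3(BJ)/def2-SVP in the gas phase came out 17.7 kcal/mol too high.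

Do the bonds change together or one after the other? Take the two bonds to nitrogen: H8-N4 reaches half of its change at 57% of the stretch of the path in which the bonds change, and H9-N1 reaches half of its change at 68% of that stretch. Now take the two bonds to carbon: C8-H8 reaches half of its change at 57% of that stretch, and C9-H9 reaches half of its change at 67% of that stretch. Compare the bonds at the saddle as well: at the transition state, H8-N4 is further along than H9-N1, and at the transition state, C9-H9 is less advanced than C8-H8. As to the sequence, the blind forecast that C8-H8 would change before H9-N1 along the path has the numbers leaning in its favour: they put C8-H8 ahead, though not by enough on every measure for a firm call.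

And how many stages does the path have? The forecast that the path would run in one stage holds: the path runs in one stage.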